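Both paths start from the same two molecules, the azide `Fc1ccc([N:1]=[N+:9]=[N-:8])cc1` and the alkyne `c1coc([C:6]#[CH:2])n1`. In the azide, N1 carries the fluorinated benzene ring, N9 stands in the middle of the chain and N8 is the terminal nitrogen. In the alkyne, C6 carries the oxazole ring and C2 carries the hydrogen. Each product holds a new five-membered ring built from the three nitrogens and the two alkyne carbons, and two new bonds form on the way. In both products the triple bond between C2 and C6 is gone.

The fork lies in which alkyne carbon meets which end of the azide. The substituted carbon at terminal nitrogen path is drawn as `Fc1ccc([N:1]=[N+:9]=[N-:8])cc1.c1coc([C:6]#[CH:2])n1>>Fc1ccc(-[n:1]2[n:9][n:8][c:6](-c3ncco3)[cH:2]2)cc1`. Here N1-C2 and N8-C6 form, and the product is `Fc1ccc(-[n:1]2[cH:2][c:6](-c3ncco3)[n:8][n:9]2)cc1`. Walking round its new ring from N1, one meets C2, C6, N8 and N9. The substituted carbon at substituted nitrogen path is drawn as `Fc1ccc([N:1]=[N+:9]=[N-:8])cc1.c1coc([C:6]#[CH:2])n1>>Fc1ccc(-[n:1]2[n:9][n:8][cH:2][c:6]2-c2ncco2)cc1`. Here N1-C6 and N8-C2 form, and the product is `Fc1ccc(-[n:1]2[n:9][n:8][cH:2][c:6]2-c2ncco2)cc1`. Walking round this ring from N1, one meets C6, C2, N8 and N9. The oxazole ring thus sits next to N8 in one product and next to N1 in the other. How far have the new bonds come at each transition state, how high is each barrier, and which path does the calculation favour?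

Take the substituted carbon at terminal nitrogen path. At its transition state the reacting atoms form a ring of five atoms. By bond order is meant the Wiberg bond order in the IAO basis, by charge the IAO charge, at B3LYP-D3(BJ)/def2-SVP. How far has each new bond come at this point? In the calculation, N1-C2 has covered 23% of the way to its product bond order at the transition state of the substituted carbon at terminal nitrogen path. For the other new bond, N8-C6 has covered 21% of the way to its product bond order. Does one of the two stand out in front? N1-C2 and N8-C6 are about equally far along at the transition state of the substituted carbon at terminal nitrogen path.

The same question goes to the substituted carbon at substituted nitrogen path, with its own pair of new bonds. Here N1-C6 has covered 18% of the way to its product bond order at the transition state of the substituted carbon at substituted nitrogen path. For the partner bond, N8-C2 has covered 26% of the way to its product bond order.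

How high is each barrier? The level is ωB97M-V/def2-TZVP//B3LYP-D3(BJ)/def2-SVP in the gas phase, the energies are given in electronic energy and a barrier is counted from the separated molecules, unless something else is named. Setting the two paths side by side, the calculation finds that from the substituted carbon at terminal nitrogen path to the substituted carbon at substituted nitrogen path the barrier in electronic energy above the separated molecules at ωB97M-V/def2-TZVP//B3LYP-D3(BJ)/def2-SVP in the gas phase goes down by 1.3 kcal/mol, from 19.4 kcal/mol to 18.1 kcal/mol. Which path comes out in front? The substituted carbon at substituted nitrogen path is favoured over the substituted carbon at terminal nitrogen path, of the paths computed.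

Where do the two transition states stand on the way from the separate molecules to the ring? The transition state is early in both paths.

What sets them apart in their charges? Start with the two ends of the azide: the two paths are about the same in the charge on N1 and the charge on N8, all at the transition state. The next atoms to ask about are the alkyne carbons. C6 bears the oxazole ring on both paths, and C2 bears the hydrogen. For the substituted carbon at terminal nitrogen path, the transition state has a charge of -0.15 e on C2 at the transition state of the substituted carbon at terminal nitrogen path and a charge of -0.08 e on C6. For the substituted carbon at substituted nitrogen path, the transition state has a charge of -0.02 e on C6 at the transition state of the substituted carbon at substituted nitrogen path and a charge of -0.16 e on C2.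

And the two ring products, how do they stand against each other in energy? The reaction energy in electronic energy between the separate, relaxed molecules of the two sides at ωB97M-V/def2-TZVP//B3LYP-D3(BJ)/def2-SVP in the gas phase on the substituted carbon at substituted nitrogen path, -73.3 kcal/mol, is higher than that on the substituted carbon at terminal nitrogen path, -75.7 kcal/mol.

Finally, the barriers once more, with energies from the method that supplied the geometries. The barrier in electronic energy above the separated molecules at B3LYP-D3(BJ)/def2-SVP in the gas phase on the substituted carbon at terminal nitrogen path, 14.3 kcal/mol, is higher than that on the substituted carbon at substituted nitrogen path, 12.2 kcal/mol.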